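Every bond stays in place across this step, and start and end are drawn alike: `c1cc[c:6]([CH:5]2[CH2:1][CH2:4][N:2](CNC(c3cc(ccc3)C)=O)[CH2:7][CH2:3]2)cc1`. What happens here? What happens here is a piperidine ring passing out of its chair. Take the moving part in order, C7-C3-C5-C1-C4-N2, and you walk round the six-membered ring, with the bond N2-C7 completing the circuit. The source of the energies and coordinates is OrbMol v2 (a neural network potential). Look at the ring's atoms in turn: C4 and C7 flank N2, C1 and C3 flank C5, and C5 faces N2 across the ring. C5 carries the phenyl group through C6. N2 carries the arm, which you can trace from a methylene carbon to an amide nitrogen and on to the carbonyl carbon, which sits on a benzene ring with a methyl group meta to it. Where does the phenyl group sit at the start? In the chair, C6 on C5 is equatorial. Which shapes bound the step? A chair lies at the start and a twist-boat at the end.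

Working from the drawing and the motion alone, the forecaster began with the familiar cost of taking a cyclohexane-like ring out of its chair, through a half-chair-like region where several torsions sat almost eclipsed, and placed the twist-boat well below that summit. Swapping a ring carbon for N2 seemed to soften the torsions around it, with shorter carbon-nitrogen bonds and a hydrogen fewer to eclipse, which ought to trim the barrier a little. The phenyl group on C5 looked harmless, able to stay pseudo-equatorial in the twist-boat and to rotate away if the path pushed it towards a flagpole-like position. The amidomethyl arm on N2 was taken to favour an equatorial seat, with the nitrogen lone pair antiperiplanar to the bond from the methylene carbon to the amide nitrogen, an overlap that was best in the chair and only partly survived in the twist, at a tiny cost. That arm lay far from the phenyl group and its amide hydrogen found no better contact, so no new hydrogen bond was going to rescue the twist-boat. Pyramidal flexing at N2 could relieve some strain along the way. The forecaster therefore settled on values near those of the parent ring.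

Now turn to the calculation. The potential stands in for ωB97M-V/def2-TZVPD. What does the ring do along the way? The ring's puckering amplitude moves from 0.53 Å through 0.50 Å at the top of the barrier to 0.73 Å. And what about the atoms around N2? In the chair the total of the bond angles around N2 is about 345°, at the top of the barrier 349°, in the twist-boat about 345°. The scale is gas-phase electronic energy, from the starting minimum. The calculation yields a barrier of 12.1 kcal/mol. The barrier belongs to one initial conformer. How did the forecast fare on that summit? For the barrier the forecast stood at 10.2 kcal/mol, 1.9 kcal/mol too low. Where does the path end? The second minimum sits 5.8 kcal/mol above the first. And the forecast for that step? The guess for end minus start, 5.6 kcal/mol, turned out 0.2 kcal/mol too low. The profile also carries a return barrier of 6.3 kcal/mol. What remains open? This is the first leg of a ring inversion; the way on to the other chair was not computed.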